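`C=[C:7](N)[CH:1](N)[NH:2][CH:3](N)O`

Let us put the bond changes on the board. C7-H3 forms, C3-H3 breaks and C1-C7 breaks. That is the whole list of bonds that form or break as drawn, and we can read it off the labelled starting material, `C=[C:7](N)[CH:1](N)[NH:2][CH:3](N)O`.

We walk through the skeleton slowly. C7 is the inner carbon of a vinyl unit; it carries an amino group and is joined to C1. C1 carries its own amino group and is bonded to N2. N2 links on to C3, and C3 bears an amino group, a hydroxyl group and the hydrogen H3. So the chain of reacting atoms runs C7, C1, N2, C3, H3, and the hydrogen at one end of it has to arrive at the carbon at the other end. One molecule becomes two. The fragment that leaves is `C=[CH:7]N`, with the former H3 now on C7. What stays is `N[C-:3](O)/[NH+:2]=[CH:1]/N`, drawn with a positive formal charge on N2, a negative one on C3, and a double bond between N2 and C1.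

What do we want to know? Where do the atoms stand at the start of the stretch in which the bonds change, and what is the energy there? Does the hydrogen let go of C3 while it takes hold of C7, or does one of these events wait for the other? Where on the path does the transition state lie? How high is it?

Two conventions go in the corner of the board: by bond order is meant the Wiberg bond order in the IAO basis, and unless something else is named, an energy here is an electronic energy at B3LYP-D3(BJ)/def2-SVP in the gas phase, and a barrier is counted from the minimum at the reactant end of the path.

Now we look at the reactant end, with our eyes on the distance from H3 to C7 and on the carbon-carbon link that has to go. In the calculation, 1% into the stretch of the path in which the bonds change, the electronic energy at B3LYP-D3(BJ)/def2-SVP in the gas phase stands at 17.3 kcal/mol above the minimum at the reactant end of the path; C7-H3 is 2.09 Å long (bond order 0.03), C3-H3 is 1.11 Å long (0.88), C1-C7 is 1.75 Å long (0.85).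

Next we ask about the hydrogen, which sits in two of the three changing bonds. The computed path settles this one: along the path C3-H3 and C7-H3 change together.

Then the top of the hill and its place. Here the transition state comes at 51% of the stretch of the path in which the bonds change. For its height the path has a 62.6 kcal/mol barrier in electronic energy above the minimum at the reactant end of the path at B3LYP-D3(BJ)/def2-SVP in the gas phase. A single-point energy on the same geometries puts beside it a 74.1 kcal/mol barrier in electronic energy above the minimum at the reactant end of the path at ωB97M-V/def2-TZVP//B3LYP-D3(BJ)/def2-SVP in the gas phase.

What remains is the product end, and there we look at the same three contacts once again: H3 against C7, H3 against C3, and the gap between C1 and C7 as the two fragments part. At that end, 98% into the stretch of the path in which the bonds change, the electronic energy at B3LYP-D3(BJ)/def2-SVP in the gas phase stands at 54.4 kcal/mol above the minimum at the reactant end of the path; C7-H3 is 1.10 Å long (bond order 0.87), C3-H3 is 1.99 Å long (0.06), C1-C7 is 2.71 Å long (0.05).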